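Look at the drawing with me: `Cl[C:8]1=[CH:2]C[CH:7]=[CH:1]1.C/[N:3]=[CH:5]/c1cccnc1>>C[N:3]1[C@H:2]2C[C@H:7]([CH:1]=[C:8]2Cl)[C@H:5]1c1cccnc1`. What sits on the reacting atoms? In the five-membered ring, C2 and C7 each carry one hydrogen and a methylene group links them, while the chlorine stands on C8, right next to C2. In the other partner, N3 carries a methyl group, C5 carries a pyridine ring, and a double bond joins the two. Which bonds must change? Two new bonds close the product: C7-C5 forms and C2-N3 forms. C8-C2 and C7-C1 each drop to a single bond, C1-C8 rises to a double bond, and C5-N3 drops to a single bond. As drawn, from left to right, this step is a hetero-Diels-Alder reaction of a diene with a heterodienophile.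

How high should the barrier be? The forecaster reasoned that the carbon-nitrogen double bond would be a weaker partner than an activated alkene. It reasoned that the pyridine ring on C5 would draw electron density away and help the diene donate into that bond. It thought that a diene with its ends held close together would be fast. The forecaster judged the height of the barrier from these points. For the reaction energy, the forecaster reasoned that two pi bonds becoming two sigma bonds would be strongly downhill. It expected the weaker carbon-nitrogen bond and the bicyclic ring to take some of that gain away.

Now to the calculation: here the level is ωB97M-V/def2-TZVP//B3LYP-D3(BJ)/def2-SVP in the gas phase, energies are told in electronic energy and a barrier is measured from the separated molecules, save where something else is named. For this saddle point it gives a barrier that comes to 23.1 kcal/mol in electronic energy above the separated molecules at ωB97M-V/def2-TZVP//B3LYP-D3(BJ)/def2-SVP in the gas phase. The blind forecast of 25.0 kcal/mol for the barrier in electronic energy above the separated molecules at ωB97M-V/def2-TZVP//B3LYP-D3(BJ)/def2-SVP in the gas phase was 1.9 kcal/mol too high, which counts as a hit.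

What happens when you change the kind of energy? Zero-point energy is the vibrational energy that a molecule keeps even in its lowest state. With that term in, you have a barrier that comes to 25.1 kcal/mol in electronic energy with zero-point energy above the separated molecules at ωB97M-V/def2-TZVP//B3LYP-D3(BJ)/def2-SVP in the gas phase. Enthalpy comes next, with a barrier that comes to 24.3 kcal/mol in enthalpy above the separated molecules at ωB97M-V/def2-TZVP//B3LYP-D3(BJ)/def2-SVP in the gas phase. Free energy brings a barrier that comes to 39.0 kcal/mol in free energy (harmonic, 1 atm) above the separated molecules at ωB97M-V/def2-TZVP//B3LYP-D3(BJ)/def2-SVP in the gas phase. Give the low modes their own treatment and you read a barrier that comes to 39.7 kcal/mol in free energy (low modes after Grimme, 1 atm) above the separated molecules at ωB97M-V/def2-TZVP//B3LYP-D3(BJ)/def2-SVP in the gas phase. Change the standard state as well and you arrive at a barrier that comes to 37.8 kcal/mol in free energy (low modes after Grimme, 1 M) above the separated molecules at ωB97M-V/def2-TZVP//B3LYP-D3(BJ)/def2-SVP in the gas phase.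

From where do you count? Everything so far starts at the separated molecules. The two partners also form a complex, and from there the calculation yields a barrier that comes to 29.2 kcal/mol in electronic energy above the complex of the two partners at ωB97M-V/def2-TZVP//B3LYP-D3(BJ)/def2-SVP in the gas phase. The free-energy count from that complex is a barrier that comes to 34.2 kcal/mol in free energy (harmonic, 1 atm) above the complex of the two partners at ωB97M-V/def2-TZVP//B3LYP-D3(BJ)/def2-SVP in the gas phase.

Where does the step lead? The step shows a reaction energy of -11.8 kcal/mol in electronic energy between the minima at the two ends of the path at ωB97M-V/def2-TZVP//B3LYP-D3(BJ)/def2-SVP in the gas phase. The same two minima show a reaction energy of -8.1 kcal/mol in electronic energy between the minima at the two ends of the path at B3LYP-D3(BJ)/def2-SVP in the gas phase. You also have a reaction energy of -17.9 kcal/mol in electronic energy between the separate, relaxed molecules of the two sides at ωB97M-V/def2-TZVP//B3LYP-D3(BJ)/def2-SVP in the gas phase. The blind forecast of -17.0 kcal/mol for the reaction energy in electronic energy between the separate, relaxed molecules of the two sides at ωB97M-V/def2-TZVP//B3LYP-D3(BJ)/def2-SVP in the gas phase was 0.9 kcal/mol too high, which counts as a hit.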